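Which bonds have to be made, and which broken, in `c1ccc(O[C:7]([CH:10]=[C:6]=[O:1])=[O:4])cc1.CO[C:9]#[CH:5]>>CO[c:9]1[o:4][c:7](Oc2ccccc2)[cH:10][c:6](=[O:1])[cH:5]1`? As drawn, from left to right, this step is a [4+2] cycloaddition of an alpha-oxoketene with an alkyne to a 4H-pyran-4-one. Take the left-hand molecule. What is it? It is a phenyl ester: C7 carries the phenoxy group and, as its carbonyl oxygen, O4. C7 also carries C10, a carbon with one hydrogen. C10 is doubly bonded to C6, and C6 is doubly bonded to O1; this chain of C10, C6 and O1 is the ketene unit. And the right-hand molecule? It is methoxyacetylene, in which C9 bears the methoxy group and is triply bonded to C5, and C5 bears a hydrogen.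

Now count the changes. Two bonds form, O4-C9 and C6-C5. Which atoms meet? The ester carbonyl oxygen O4 bonds to the alkyne carbon with the methoxy group, C9, and the central ketene carbon C6 bonds to the alkyne carbon with the hydrogen, C5. Does any bond break outright? None does; the remaining changes you can read off the drawing are changes of order. O4-C7 drops to a single bond. C10-C6 drops to a single bond as well. C9-C5 drops to a double bond. C7-C10, drawn single in the ester, rises to a double bond.

What do you have at the end? The product holds a new six-membered ring with O4 as its ring oxygen. C9 bears the methoxy group, C7 bears the phenoxy group, C6 carries O1 as the ring's carbonyl oxygen, and C10 and C5 each keep their hydrogen.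

Counted from the separated molecules: electronic energies, gas phase, geometries from B3LYP-D3(BJ)/def2-SVP throughout. At B3LYP-D3(BJ)/def2-SVP this step's barrier is 2.9 kcal/mol, at B3LYP-D3(BJ)/def2-TZVP 5.9 kcal/mol: a move by +3.0 kcal/mol. Eight of ten of the 47 steps of its class computed alike show a move between +2.9 kcal/mol and +4.1 kcal/mol, with a median of +3.4 kcal/mol: this step lies inside that span. For a next step of this class computed alike: add the class's median to the barrier at B3LYP-D3(BJ)/def2-SVP and allow for 0.7 kcal/mol: so near the sum came to the barrier at B3LYP-D3(BJ)/def2-TZVP in eight of ten or more of these steps. On this step itself 2.9 kcal/mol with the median added gives 6.3 kcal/mol, 0.4 kcal/mol from the 5.9 kcal/mol at B3LYP-D3(BJ)/def2-TZVP: within that allowance.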